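What is certain before any calculation? Only what the drawing shows. In `c1ccc([C@H:3]([F:9])[CH2:1][SiH3:2])nc1` C3 carries F9 and a 2-pyridyl ring, with its attachment point next to the ring nitrogen, and the neighbouring C1 carries the silyl group around Si2. In `N#Cc1cccc([C@@H:3]([F:9])[CH2:1][SiH3:2])c1` the same carbon carries a 3-cyanophenyl ring instead. The reaction as drawn for the first member is `c1ccc([C@H:3]([F:9])[CH2:1][SiH3:2])nc1>>[F:9][SiH3:2].c1ccc([CH:3]=[CH2:1])nc1`. Si2-F9 forms, while Si2-C1 and C3-F9 break, and C1-C3 rises to a double bond. The one change stands directly on C3, an atom whose bond to F9 breaks.

The forecaster pictured C3 with partial positive charge at the transition state. The forecaster expected both rings to be poor at supporting that charge. It reasoned that the lone pair of the pyridyl nitrogen could lean toward the reacting core, and that the remote cyano group could offer nothing of the kind. The forecaster expected this through-space help to outweigh the ring's conjugative penalty, and it guessed a lower barrier for the 2-pyridyl member by a definite gap.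

What follows is electronic energy at ωB97M-V/def2-TZVP on geometries from B3LYP-D3(BJ)/def2-SVP in the gas phase wherever nothing else is named, with each barrier counted from the reactant at its lowest located minimum. First the direction. The blind forecast that the 2-pyridyl member would have the lower barrier does not hold: the barrier in electronic energy above the reactant at its lowest located minimum at ωB97M-V/def2-TZVP//B3LYP-D3(BJ)/def2-SVP in the gas phase for the 2-pyridyl member, 32.9 kcal/mol, is higher than that for the 3-cyanophenyl member, 31.8 kcal/mol. And the size? The blind forecast of 2.0 kcal/mol for the gap by which the 2-pyridyl member would lie below the other, both barriers taken in electronic energy above the reactant at its lowest located minimum at ωB97M-V/def2-TZVP//B3LYP-D3(BJ)/def2-SVP in the gas phase, came out 3.1 kcal/mol too large. In the calculation, the barrier in electronic energy above the reactant at its lowest located minimum at ωB97M-V/def2-TZVP//B3LYP-D3(BJ)/def2-SVP in the gas phase of the 3-cyanophenyl member lies 1.1 kcal/mol below that of the 2-pyridyl member.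

What happens at the transition states? The bond orders are of Wiberg's kind, in the IAO basis, at B3LYP-D3(BJ)/def2-SVP. The bond to ask about is C3-F9, on the carbon that carries the changed group. How far has it come beside Si2-C1? C3-F9 is further along than Si2-C1 at the transition state of the 2-pyridyl member. And with the cyano ring on C3? C3-F9 is further along than Si2-C1 at the transition state of the 3-cyanophenyl member.

What of the three bonds as a set? The two members are about the same in the mean share of their change in bond order that the three forming and breaking bonds have made, the share of its change in bond order that Si2-F9 has made, the share of its change in bond order that Si2-C1 has made, the share of its change in bond order that C3-F9 has made and the synchronicity, all at the transition state. Where on the path does the saddle point stand? The transition state is central in both members. And where does each member end? The reaction energy in electronic energy between the separate, relaxed molecules of the two sides at ωB97M-V/def2-TZVP//B3LYP-D3(BJ)/def2-SVP in the gas phase for the 2-pyridyl member, -12.8 kcal/mol, is higher than that for the 3-cyanophenyl member, -14.3 kcal/mol. One more pair of barriers comes from the geometry optimisations themselves. The barrier in electronic energy above the reactant at its lowest located minimum at B3LYP-D3(BJ)/def2-SVP in the gas phase for the 3-cyanophenyl member, 33.1 kcal/mol, is lower than that for the 2-pyridyl member, 34.8 kcal/mol.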